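`C[Si:5](C)(C)[C:8](CC#N)(CC#N)[C:4]#[N:7]`

What does exchanging the two methyl groups on C8 for two cyanomethyl groups do to the shift of the trimethylsilyl group from C8 to N7? As drawn, the cyanomethyl member is `C[Si:5](C)(C)[C:8](CC#N)(CC#N)[C:4]#[N:7]>>C[Si:5](C)(C)[N:7]=[C:4]=[C:8](CC#N)CC#N` and the methyl member is `C[C:8](C)([C:4]#[N:7])[Si:5](C)(C)C>>C[C:8](C)=[C:4]=[N:7][Si:5](C)(C)C`. In both reactants C8 carries the trimethylsilyl group, the cyano group and two further groups: two cyanomethyl arms in one member, two methyl groups in the other. The Si5-C8 bond breaks and the Si5-N7 bond forms in the same step. The drawn product has C8 doubly bonded to C4 and C4 doubly bonded to N7. The change sits on C8, an atom that loses a bond; in each cyanomethyl arm a methylene stands between C8 and the cyano group.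

From the structures one would expect C8 to take on carbanion-like character as silicon moves towards nitrogen. Anything able to stabilise that negative charge should bring the transition state down relative to the reactant. The forecaster reasoned that methyl groups would offer no such stabilisation. It reasoned that the cyano groups would pull density away from C8, and that the intervening methylene would weaken the effect. The forecaster expected the cyanomethyl member to have the lower barrier and guessed a value for the gap between the two members.

Energies are given in electronic energy at ωB97M-V/def2-TZVP//B3LYP-D3(BJ)/def2-SVP in the gas phase and a barrier is counted from the reactant at its lowest located minimum, unless something else is named. The blind forecast that the cyanomethyl member would have the lower barrier holds: the barrier in electronic energy above the reactant at its lowest located minimum at ωB97M-V/def2-TZVP//B3LYP-D3(BJ)/def2-SVP in the gas phase for the cyanomethyl member, 47.3 kcal/mol, is lower than that for the methyl member, 51.4 kcal/mol. Now the size of the gap. In the calculation, the barrier in electronic energy above the reactant at its lowest located minimum at ωB97M-V/def2-TZVP//B3LYP-D3(BJ)/def2-SVP in the gas phase of the methyl member lies 4.1 kcal/mol above that of the cyanomethyl member. The blind forecast of 2.0 kcal/mol for the gap by which the cyanomethyl member would lie below the other, both barriers taken in electronic energy above the reactant at its lowest located minimum at ωB97M-V/def2-TZVP//B3LYP-D3(BJ)/def2-SVP in the gas phase, came out 2.1 kcal/mol too small.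

The bond to look at next is the one that C8 loses. At the saddle points, Si5-C8 at the transition state of the methyl member, 2.56 Å, is shorter than that bond at the transition state of the cyanomethyl member, 2.63 Å. For the forming bond, Si5-N7 at the transition state of the cyanomethyl member, 2.35 Å, is longer than that bond at the transition state of the methyl member, 2.21 Å. By bond order is meant the Wiberg bond order in the IAO basis, at B3LYP-D3(BJ)/def2-SVP. In those terms, the mean share of their change in bond order that the two forming and breaking bonds have made at the transition state of the cyanomethyl member, 50%, and that at the transition state of the methyl member, 52%, are about the same. Looking at each member on its own, at the transition state of the cyanomethyl member, Si5-C8 is further along than Si5-N7, and Si5-C8 is further along than Si5-N7 at the transition state of the methyl member. On how evenly the two bonds change, the synchronicity at the transition state of the cyanomethyl member, 0.40, is smaller than that at the transition state of the methyl member, 0.50. As for the position along the path, the transition state is central in both members. The path ends at the product, and there the reaction energy in electronic energy between the reactant and the product, each at its lowest located minimum at ωB97M-V/def2-TZVP//B3LYP-D3(BJ)/def2-SVP in the gas phase for the methyl member, 8.0 kcal/mol, is higher than that for the cyanomethyl member, 3.9 kcal/mol.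

Does the Si5-C8 distance at the transition state go along with the barrier in this pair?

In this pair the lower barrier in electronic energy above the reactant at its lowest located minimum at ωB97M-V/def2-TZVP//B3LYP-D3(BJ)/def2-SVP in the gas phase goes with the longer Si5-C8 distance at the transition state.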